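`c1ccc([N+:7](=[CH2:6])[O-:3])cc1.C1[CH:8]=[CH:9]1>>c1ccc([N:7]2[CH2:6][C@H:8]3C[C@H:9]3[O:3]2)cc1` is the phenyl member and `CC[N+:7](=[CH2:6])[O-:3].C1[CH:8]=[CH:9]1>>CC[N:7]1[CH2:6][C@@H:8]2C[C@@H:9]2[O:3]1` the ethyl member. One class holds both reactions shown: taken from left to right as drawn, either one is a 1,3-dipolar cycloaddition of a nitrone to an alkene.

Both members have the same reacting atoms and the same alkene. On the left-hand side of each stand two molecules: the alkene, a three-membered carbon ring with its double bond between C8 and C9, and a nitrone, in which the methylene end C6 is doubly bonded to the positively charged N7 and the negatively charged O3 is singly bonded to N7. On the right-hand side of each stands one molecule, in which a five-membered ring of N7, C6, C8, C9 and O3 is fused to the three-membered ring at C8 and C9, and N7 and O3 carry no formal charge. Two bonds form, C6-C8 and O3-C9. C6-N7 drops to a single bond, and C8-C9 drops to a single bond. C6 and O3, the nitrone atoms that take up the new bonds, are the neighbours of N7 within the five-membered ring. The one group that is changed is the substituent on N7: a phenyl group in the phenyl member, an ethyl group in the ethyl member. On both sides of each reaction it stands directly on N7, an atom of the bond C6-N7.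

A difference of 1.0 kcal/mol or less is too close to call; above that, the lower reaction energy is the more negative or less positive one; in the solvent model no structure is relaxed again: reactants and products stand as optimised in the gas phase; what is compared throughout is the electronic reaction energy at B3LYP-D3(BJ)/def2-SVP; either member's reaction energy is a difference between the separate, relaxed molecules of the two sides: right-hand side less left-hand side. Taken in the gas phase, the reaction energy is -61.4 kcal/mol in the phenyl member's case and -56.1 kcal/mol in the ethyl member's: a difference of 5.3 kcal/mol, and the phenyl member lies lower. The phenyl member's reaction energy in a conductor-like polarizable continuum model of acetonitrile amounts to -58.5 kcal/mol, the ethyl member's to -52.2 kcal/mol, so that the phenyl member lies 6.3 kcal/mol lower. On paper, the ethyl member's reaction forwards and the phenyl member's backwards add up to an exchange, whose energy is the ethyl member's reaction energy less the phenyl member's. Putting the conductor-like model of acetonitrile in place of the gas phase shifts the phenyl member's reaction energy by +2.9 kcal/mol and the ethyl member's by +3.9 kcal/mol; with its sign, the difference is +5.3 kcal/mol before and +6.3 kcal/mol after the change, 1.0 kcal/mol apart. From 353 reactions of this class 286 pairs were formed and counted: 0.7 kcal/mol is the median size of a difference's change, 3.9 kcal/mol that of a reaction energy's shift; in eight pairs out of ten the change is 1.4 kcal/mol or less; for the 195 pairs that can be ranked in the gas phase, the ranking in the conductor-like model of acetonitrile is the same in 161, reversed in none and too close to call in 34; that count includes this pair. On a further pair from this class, take the difference in the conductor-like model of acetonitrile to be its value in the gas phase: within 1.4 kcal/mol of that value eight times out of ten; of the 195 ranked pairs the ranking survives in 161; single reaction energies are shifted at least twice as much, 3.9 kcal/mol against 0.7 kcal/mol in the median; what is measured is the change of medium, not the error of the continuum model. This pair: a change of 1.0 kcal/mol in the difference, within the 1.4 kcal/mol that covers eight pairs in ten; the ranking is the same both times: the phenyl member lies lower in the gas phase and in the conductor-like model of acetonitrile.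

How often such an estimate holds was counted on some computed cases of the class; for further cases it may hold less often.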